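My drawing has one ring on the left and two molecules on the right: how do I read this step from its structures, and what do its numbers come to?

Begin with the groups on the ring of `C[C:9]1=[C:3](c2ccccc2Cl)[N:6](C)[C:5](=[O:4])[C:7]1=O`. N6 bears a methyl group, C3 an ortho-chlorophenyl group, C9 a second methyl group, and C5 and C7 each a carbonyl oxygen, O4 being the one on C5. The ring has five atoms, and C5 stands between N6 and C7. The right side of the drawing holds two molecules, `C[C:9](/[C:3](c1ccccc1Cl)=[N:6]/C)=[C:7]=O` and `[C-:5]#[O+:4]`.

The step drawn here, read from left to right, is a loss of carbon monoxide from a pyrrole-2,3-dione to an imidoylketene.

Two bonds are gone on the product side, N6-C5 and C5-C7, and no new bond joins atoms that were apart on the left. Both of these bonds end at C5. On the right, C5 and O4 form a separate molecule, carbon monoxide, drawn with a formal negative charge on C5 and a formal positive charge on O4, and C5-O4, double on the left, is triple there. What remains of the ring is an open chain running C7, C9, C3, N6. In that chain N6-C3 rises to a double bond, which makes N6 an imine nitrogen. C9-C3, double on the left, drops to a single bond. C7-C9 rises to a double bond, and C7 then carries two double bonds, one to C9 and one to its oxygen: the ketene unit of the imidoylketene.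

Throughout this class one molecule becomes two; for both reaction energies the reactant side's energy is taken off the product side's: a difference between the separate, relaxed molecules of the two sides; a single level serves throughout, B3LYP-D3(BJ)/def2-SVP in the gas phase, for geometries and harmonic frequencies too; 298.15 K, every species an ideal gas at 1 atm.

This step's reaction energy is 42.2 kcal/mol in electronic energy and 25.9 kcal/mol in free energy: a correction of -16.3 kcal/mol.

-13.1 kcal/mol is the entropy term by itself: splitting one molecule into two trades vibration for translation and rotation; the rest of the correction, -3.2 kcal/mol, is zero-point energy and thermal enthalpy.

Across all classes, over 8,144 computed steps in which one molecule becomes two (none larger than 24 non-hydrogen atoms), around a median of -15.1 kcal/mol, four in five of the corrections lie from -17.1 kcal/mol to -13.3 kcal/mol; so a step of no known class is estimated by its electronic reaction energy less 15.1 kcal/mol, with 2.0 kcal/mol as the margin. That margin comes from the steps counted, most of which lose a small molecule, and does not hold for every class: many steps that split a molecule take off about 18 kcal/mol.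

Among 226 counted steps of this class the median correction is -16.5 kcal/mol; -17.0 kcal/mol to -15.8 kcal/mol holds four in five; this step's own correction lies inside that range.

The finer rule puts the reaction energy in free energy of a further step of the class at its electronic reaction energy less 16.5 kcal/mol, margin 0.7 kcal/mol, that range's farthest reach from its median; neither margin says how accurate a reaction energy is at this level: each measures the spread of the correction.

The coarser rule, worked on this step, gives 27.1 kcal/mol where the calculation has 25.9 kcal/mol: 1.2 kcal/mol apart, inside the coarser rule's margin of 2.0 kcal/mol.

The class's rule, worked likewise: 42.2 kcal/mol less 16.5 kcal/mol gives 25.7 kcal/mol, 0.2 kcal/mol from the computed 25.9 kcal/mol, inside the class's margin of 0.7 kcal/mol; of the two the class's rule lands nearer. With the geometries unchanged, a better level, ωB97M-V/def2-TZVP, gives this step an electronic reaction energy of +31.8 kcal/mol.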